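Start with the groups on the reacting atoms in `CC(=O)[N:8]=[S@:3](C)[CH2:2][CH:1]=[CH2:5]>>CC(=O)[N:8]([CH2:5][CH:1]=[CH2:2])[S:3]C`. N8 carries an acetyl group and is drawn with a double bond to S3, and S3 bears a methyl group as well as the allyl chain, attached through the methylene carbon C2. At the other end of that chain stands the terminal methylene carbon C5, double-bonded to C1. As drawn, from left to right, this step is a [2,3] rearrangement of an allyl sulfilimine to an N-allyl sulfenamide. Which bonds change? C5-N8 forms and C2-S3 breaks. What becomes of the double bond in the chain? C5-C1 drops to a single bond and C1-C2 rises to a double bond. In `[CH2:2]=[CH:1][CH2:5][N:8]([S:3]C)C(C)=O` you now have a nitrogen bearing the acetyl group, the allyl chain through C5 and a single bond to S3, and S3 has the methyl group as its other partner. Barriers from the reactant at its lowest located minimum, in electronic energy, in the gas phase, on geometries optimised at B3LYP-D3(BJ)/def2-SVP. From B3LYP-D3(BJ)/def2-SVP to ωB97M-V/def2-TZVP this step's barrier goes from 13.8 kcal/mol to 24.7 kcal/mol: by +10.9 kcal/mol. Over 70 steps of the class, computed alike, that change has a median of +10.6 kcal/mol; its middle eight tenths run from +9.0 kcal/mol to +12.0 kcal/mol: this step lies inside that span. For a next step computed alike, put the ωB97M-V/def2-TZVP barrier at the B3LYP-D3(BJ)/def2-SVP barrier plus the class's median, allowance 1.6 kcal/mol: in eight of ten cases or more a counted step stayed within the allowance. Left as it stands, this step's 13.8 kcal/mol at B3LYP-D3(BJ)/def2-SVP lies 10.9 kcal/mol from its barrier at ωB97M-V/def2-TZVP; the sum with the median, 24.4 kcal/mol, is 0.3 kcal/mol off, within the allowance. This step is itself among the 70 steps counted.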